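Student: How high is the barrier of this step, and what exactly does "the barrier" mean when one saddle point can be quoted as several numbers?

Tutor: Let us begin with the drawing: `COc1ccc([CH:3]=[N+:5]=[N-:9])cc1.C[C:6]#[C:2]C(F)F>>COc1ccc([C@H:3]2[N:5]=[N:9][C:6](C)=[C:2]2C(F)F)cc1`. On the left, C3 carries a hydrogen and a para-methoxyphenyl ring. It is joined to N5, which is joined to the end nitrogen N9. In the alkyne, C6 carries a methyl group and C2 carries a difluoromethyl group. The step drawn here, read from left to right, is a 1,3-dipolar cycloaddition of a diazo compound to an alkyne. So C3-C2 and N9-C6 are the new bonds, C3-N5 drops to a single bond, and C2-C6 is drawn triple on the left and double on the right. The product is a five-membered ring with one nitrogen-nitrogen double bond and one carbon-carbon double bond.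

From the structures alone, one would expect the para-methoxyphenyl group to push electron density toward C3 and the difluoromethyl group to pull it from C2. That polarisation should ease the climb. The forecaster reasoned that an internal alkyne would push the barrier up. It expected a further cost because the diazo unit would bend and lose its conjugation with the aryl ring. The forecaster expected a release of energy overall because two pi bonds would give way to two new sigma bonds. It thought the lost conjugation would temper that release.

Now for numbers, and a convention has to come first. What follows is electronic energy at ωB97M-V/def2-TZVP on geometries from B3LYP-D3(BJ)/def2-SVP in the gas phase, with each barrier counted from the complex of the two partners, wherever nothing else is named. On that convention, the calculation gives an 18.6 kcal/mol barrier in electronic energy above the complex of the two partners at ωB97M-V/def2-TZVP//B3LYP-D3(BJ)/def2-SVP in the gas phase. The blind forecast of 17.0 kcal/mol for the barrier in electronic energy above the complex of the two partners at ωB97M-V/def2-TZVP//B3LYP-D3(BJ)/def2-SVP in the gas phase was 1.6 kcal/mol too low, which counts as a hit.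

That is one number for this saddle point, and the method can be varied while the structures stay put. Keeping the structures of the saddle point and of the minima on both sides as B3LYP-D3(BJ)/def2-SVP gave them, the barrier in electronic energy above the complex of the two partners in the gas phase is 16.9 kcal/mol at B3LYP-D3(BJ)/def2-SVP, 15.3 kcal/mol at B3LYP-D3(BJ)/6-31G(d), 20.3 kcal/mol at M06-2X/def2-TZVP, 20.9 kcal/mol at ωB97X-D/def2-TZVP and 18.6 kcal/mol at ωB97M-V/def2-TZVP. Now set each method against the one that supplied the geometries. In electronic energy in the gas phase, the change from B3LYP-D3(BJ)/def2-SVP to B3LYP-D3(BJ)/6-31G(d)//B3LYP-D3(BJ)/def2-SVP lowers the barrier, counted from the complex of the two partners, by 1.6 kcal/mol. Taking the same reference, in electronic energy in the gas phase, the change from B3LYP-D3(BJ)/def2-SVP to M06-2X/def2-TZVP//B3LYP-D3(BJ)/def2-SVP raises the barrier, counted from the complex of the two partners, by 3.4 kcal/mol. And on that reference again, in electronic energy in the gas phase, the change from B3LYP-D3(BJ)/def2-SVP to ωB97X-D/def2-TZVP//B3LYP-D3(BJ)/def2-SVP raises the barrier, counted from the complex of the two partners, by 4.0 kcal/mol.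

Where does the step lead? It leads to the ring on the right of the drawing. The path ends with a reaction energy that comes to -49.8 kcal/mol in electronic energy between the minima at the two ends of the path at ωB97M-V/def2-TZVP//B3LYP-D3(BJ)/def2-SVP in the gas phase. The calculation also has a reaction energy that comes to -44.2 kcal/mol in electronic energy between the minima at the two ends of the path at B3LYP-D3(BJ)/def2-SVP in the gas phase. The blind forecast of -45.0 kcal/mol for the reaction energy in electronic energy between the minima at the two ends of the path at ωB97M-V/def2-TZVP//B3LYP-D3(BJ)/def2-SVP in the gas phase was 4.8 kcal/mol too high.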